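`O=[C:5]=[CH:4]Br.Fc1cc(F)cc([CH:9]=[O:6])c1>>O=[C:5]1[C@@H:4](Br)[C@@H:9](c2cc(F)cc(F)c2)[O:6]1`

`O=[C:5]=[CH:4]Br.FC(F)[CH:9]=[O:6]>>O=[C:5]1[C@H:4](Br)[C@H:9](C(F)F)[O:6]1`

Read from left to right, both reactions drawn here are of one class: each is a [2+2] cycloaddition of a ketene with a carbonyl compound to a beta-lactone.

Same in both: the ketene partner is bromoketene. C4 carries the bromine and one hydrogen, and it is double-bonded to C5, which is double-bonded to the ketene's own oxygen. The other partner is an aldehyde each time, with C9 carrying one hydrogen and double-bonded to O6. Two bonds form, the same two in each reaction: C4-C9 forms between the bromine-bearing ketene carbon and the aldehyde carbon, and C5-O6 forms between the central ketene carbon and the aldehyde oxygen. No sigma bond breaks as drawn. C4-C5 drops to a single bond, and so does C9-O6.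

Now the one change. It sits directly on C9, an atom that gains a bond. In the 3,5-difluorophenyl member, C9 bears a benzene ring with a fluorine at each meta position, which makes the partner 3,5-difluorobenzaldehyde. In the difluoromethyl member, C9 bears a carbon with two fluorines and one hydrogen, which makes the partner difluoroacetaldehyde.

Each product is a four-membered ring of C4, C5, O6 and C9, with bromine on C4, a carbonyl oxygen on C5 and the varied group on C9.

Every barrier below is an electronic energy in the gas phase; a gap is called only where it is larger than 1.0 kcal/mol; one set of geometries, from B3LYP-D3(BJ)/def2-SVP, serves both levels; both members' barriers are counted from the separated molecules.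

At M06-2X/def2-TZVP the barrier is 20.9 kcal/mol for the 3,5-difluorophenyl member and 19.7 kcal/mol for the difluoromethyl member; the gap is 1.2 kcal/mol, and the lower barrier is the difluoromethyl member's.

The 3,5-difluorophenyl member's barrier stands at 20.6 kcal/mol and the difluoromethyl member's at 18.5 kcal/mol at ωB97M-V/def2-TZVP; the difluoromethyl member's is the lower by 2.1 kcal/mol.

Set against M06-2X/def2-TZVP, ωB97M-V/def2-TZVP moves the 3,5-difluorophenyl member's barrier by -0.3 kcal/mol and the difluoromethyl member's by -1.2 kcal/mol; the gap, the difluoromethyl member's barrier less the 3,5-difluorophenyl member's, goes from -1.2 kcal/mol to -2.1 kcal/mol: a move of 0.9 kcal/mol.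

Among 461 counted pairs that 357 reactions of the class form, a single barrier moves by a median of 1.0 kcal/mol, the gap of a pair by a median of 0.2 kcal/mol, signs left aside; eight of ten gaps stay within 0.6 kcal/mol; 335 of the pairs have a gap that is called at M06-2X/def2-TZVP: at ωB97M-V/def2-TZVP the order is kept in 322 of these, turned round in none and too close to call in 13; the count takes in this pair too.

When a further pair of the class is taken up, the gap at M06-2X/def2-TZVP stands for the gap at ωB97M-V/def2-TZVP, give or take 0.6 kcal/mol in eight cases of ten; against a gap's 0.2 kcal/mol, a barrier's own median move is 1.0 kcal/mol: twice as much or more; the 0.6 kcal/mol comes from the spread of the gaps' moves and says nothing of the error of either level.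

With 0.9 kcal/mol, the move of this pair's gap lies beyond the allowance of 0.6 kcal/mol; the order of the two holds, with the difluoromethyl member the lower at M06-2X/def2-TZVP as at ωB97M-V/def2-TZVP.

How often such an estimate holds was counted on some computed cases of the class; for further cases it may hold less often.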